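Begin with what sits on the reacting atoms. In `O=[CH:4][O-:2]` the oxygen O2 carries the formal negative charge and is bonded to C4, a carbon that also bears a hydrogen and a doubly bonded oxygen. In `CC[CH:3](CC)[Br:6]` the carbon C3 bears the bromine Br6, one hydrogen and two ethyl groups. O2-C3 forms and C3-Br6 breaks, giving `CCC(CC)OC=O` and `[Br-]`.

How high should the climb be? The forecaster reasoned that the charge of the anion is shared between its two oxygens, and it reasoned that this would make a weaker nucleophile than an alkoxide. It expected the two ethyl groups on C3 to hamper the approach from the rear and to push the barrier beyond that of a primary halide. Bromide, in the forecaster's view, would leave readily enough to keep the barrier within reach.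

How much energy should be released? The forecaster thought that a stronger bond to oxygen would replace the bond to bromine. It expected the gain to be tempered by the stabilisation that the starting anion already enjoyed.

An energy needs its convention, and here what follows is electronic energy at ωB97M-V/def2-TZVP on geometries from B3LYP-D3(BJ)/ma-def2-SVP (with p functions on hydrogen) in a conductor-like polarizable continuum model of acetonitrile wherever nothing else is named, with each barrier counted from the separated molecules; the geometries were optimised in that medium too. For this saddle point the calculation finds a barrier in electronic energy above the separated molecules at ωB97M-V/def2-TZVP//B3LYP-D3(BJ)/ma-def2-SVP (with p functions on hydrogen) in a conductor-like polarizable continuum model of acetonitrile that comes to 11.9 kcal/mol. On the height of the climb, the blind forecast of 23.0 kcal/mol for the barrier in electronic energy above the separated molecules at ωB97M-V/def2-TZVP//B3LYP-D3(BJ)/ma-def2-SVP (with p functions on hydrogen) in a conductor-like polarizable continuum model of acetonitrile came out 11.1 kcal/mol too high. The blind forecast of -12.0 kcal/mol for the reaction energy in electronic energy between the separate, relaxed molecules of the two sides at ωB97M-V/def2-TZVP//B3LYP-D3(BJ)/ma-def2-SVP (with p functions on hydrogen) in a conductor-like polarizable continuum model of acetonitrile came out 10.5 kcal/mol too high.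

What happens to that barrier when the kind of energy changes? As for the vibrational ground level, going from electronic energy to electronic energy with zero-point energy at B3LYP-D3(BJ)/ma-def2-SVP (with p functions on hydrogen) in a conductor-like polarizable continuum model of acetonitrile moves the barrier, counted from the separated molecules, by 0.1 kcal/mol, which counts as about the same. One step on, going from electronic energy to enthalpy at B3LYP-D3(BJ)/ma-def2-SVP (with p functions on hydrogen) in a conductor-like polarizable continuum model of acetonitrile moves the barrier, counted from the separated molecules, by 0.2 kcal/mol, which counts as about the same.

Free energy is the next kind. The same saddle point then has a barrier in free energy (harmonic, 1 atm) above the separated molecules at ωB97M-V/def2-TZVP//B3LYP-D3(BJ)/ma-def2-SVP (with p functions on hydrogen) in a conductor-like polarizable continuum model of acetonitrile that comes to 21.4 kcal/mol. With the low modes handled differently, the result is a barrier in free energy (low modes after Grimme, 1 atm) above the separated molecules at ωB97M-V/def2-TZVP//B3LYP-D3(BJ)/ma-def2-SVP (with p functions on hydrogen) in a conductor-like polarizable continuum model of acetonitrile that comes to 22.5 kcal/mol.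

Which concentration does a free energy refer to? The standard state fixes the concentration at which every species is counted, and for dissolved species the usual choice is one mole per litre in place of the pressure of an ideal gas. On that choice the harmonic value becomes a barrier in free energy (harmonic, 1 M) above the separated molecules at ωB97M-V/def2-TZVP//B3LYP-D3(BJ)/ma-def2-SVP (with p functions on hydrogen) in a conductor-like polarizable continuum model of acetonitrile that comes to 19.5 kcal/mol.

From where is the barrier counted? There is a second starting point for the same saddle point. Counting from it yields a barrier in electronic energy above the complex of the two partners at ωB97M-V/def2-TZVP//B3LYP-D3(BJ)/ma-def2-SVP (with p functions on hydrogen) in a conductor-like polarizable continuum model of acetonitrile that comes to 15.3 kcal/mol.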